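Groups first, straight from the drawing: `C1C[C@@H]([C@H]2[C@@]3([C@](O)(C)CC2)C[C@@H]1[C@@]1(C[C@@]24C(C[C@H]([C:7](C(O)=O)=[CH2:8])CC[C@@H]2C)=C([C@H]1C4)C)C(=O)O3)C.[CH:3]1CCCCC1>>C1CC[CH:3]([CH2:8][C:7](C(=O)O)[C@H]2CC3=C(C)[C@@H]4[C@]5(C[C@@]3([C@H](CC2)C)C4)C(O[C@@]23C[C@H]5CC[C@H](C)[C@@H]3CC[C@@]2(O)C)=O)CC1`. C7 carries a carboxylic acid group and is bonded to a ring carbon of the substrate. C8 is a bare methylene, joined to C7 by the double bond. C3 is the radical carbon of the cyclohexyl radical, with one hydrogen and two ring neighbours. The rest of the substrate, with its ring alkene, ring ester and tertiary alcohol, is drawn the same on both sides.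

What happens here is an addition of a carbon radical to the methylene carbon of an alkene that bears a carbonyl group.

One bond forms, C8-C3, and none breaks. C8-C7 becomes a single bond. In the product, C7 holds the acid group, the ring carbon and C8, and carries the unpaired electron.

Open questions: how long is the forming bond at the transition state, how much has the alkene bond stretched there, how high does the barrier lie, and where does the step finish?

The alkene bond of the substrate comes with C8-C7 of length 1.33 Å at the path's start. The calculation then has a C8-C3 distance of 2.36 Å at the saddle and C8-C7 at 1.35 Å at the saddle. The same two bonds appear with C8-C3 at 1.54 Å at the path's end and C8-C7 at 1.49 Å in the path's last minimum.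

Now the energies: the scale is gas-phase free energy (low modes after Grimme, 1 atm and 298 K), from the two partners' complex. Behind both energies and geometries stands the neural network potential OrbMol v2. The addition has a barrier of 5.2 kcal/mol. Overall the calculation places the step at a reaction energy of -27.0 kcal/mol between the two end minima. Only one starting arrangement and conformer of the partners was followed. The potential mimics ωB97M-V in def2-TZVPD.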